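The groups at the reacting atoms can be read from the structures: the nitrone `c1ccc([N+:6](=[CH2:2])[O-:4])cc1` carries a phenyl group on N6, and the alkyne `C[C:1]#[CH:8]` carries a methyl group on C1. The reaction as drawn is `c1ccc([N+:6](=[CH2:2])[O-:4])cc1.C[C:1]#[CH:8]>>C[C:1]1=[CH:8][O:4][N:6](c2ccccc2)[CH2:2]1`. As drawn, from left to right, this step is a 1,3-dipolar cycloaddition of a nitrone to an alkyne.

In the nitrone, the three reacting atoms run from the methylene end C2 through N6 to O4. C2 bears two hydrogens and is drawn with a double bond to N6. N6 carries the formal positive charge and, besides C2 and O4, holds the phenyl group. O4 carries the formal negative charge and is bonded to N6 alone. Both ends of this unit are free of any substituent other than hydrogen, and the one group beyond hydrogen stands on the nitrogen between them.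

In the alkyne, a triple bond joins C1 and C8. C1 bears the methyl group, and C8 bears one hydrogen. The two alkyne carbons therefore differ as drawn, and the drawing fixes how they pair with the ends of the nitrone: the methylene end C2 meets the methyl-bearing C1, and O4 meets the hydrogen-bearing C8.

Two bonds form, C2-C1 and O4-C8. C2-N6 drops to a single bond, and C1-C8 drops to a double bond. N6-O4 is drawn single on both sides of the arrow. At the saddle point, the reacting atoms C1, C2, N6, O4 and C8 form a ring of five atoms.

The product `CC1=CON(c2ccccc2)C1` holds a new five-membered ring, closed by the two new bonds, and carries no formal charges as drawn.

In this class two molecules meet at the saddle point; level, geometries and harmonic frequencies: B3LYP-D3(BJ)/def2-SVP; ideal gases, 298.15 K, 1 atm each; barriers count from the separated molecules. The Gibbs free energy of activation is the electronic barrier plus the changes in zero-point energy and thermal enthalpy, plus the entropy term, which is minus the temperature times the change in entropy. The barrier goes from 7.8 kcal/mol in electronic energy to 20.4 kcal/mol in free energy: by +12.6 kcal/mol. Two molecules become one unit at the saddle point, so free motion turns into vibration: the entropy term alone comes to +11.8 kcal/mol. Over 201 counted reactions of the class: a median of +13.1 kcal/mol, +12.0 kcal/mol to +14.2 kcal/mol for four in five; here it lies inside that range. What to try on a further reaction of the class: add 13.1 kcal/mol, allow a margin of 1.1 kcal/mol; at least four cases in five stayed inside that. This reaction's own sum, 20.9 kcal/mol, misses the computed 20.4 kcal/mol by 0.5 kcal/mol: inside the margin.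

How often such an estimate holds was counted on some computed cases of the class; for further cases it may hold less often.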